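The groups on and next to the reacting atoms can be read straight from the drawing: `COC[C:10]1=[CH:7][C@H:1]2[CH2:11][CH2:4][C@@H:9]1[C:5](C#N)=[C:6]2C#N>>COC[c:10]1[cH:7][cH:1][c:6](C#N)[c:5](C#N)[cH:9]1.[CH2:11]=[CH2:4]`. As drawn, from left to right, this step is a retro-Diels-Alder loss of an alkene from a bicyclooctadiene to an arene. The left side is one molecule, a bicyclic skeleton with C1 and C9 as its two bridgehead carbons, each carrying one hydrogen, and three bridges of two carbons each join them. One bridge is the pair of methylene carbons C11 and C4, which carry hydrogen and nothing else; C11 is bonded to C1 and C4 to C9. Another bridge is the double bond between C5 and C6, with a cyano group on each of the two carbons; C5 is bonded to C9 and C6 to C1. The third bridge is the double bond between C7 and C10: C7 carries one hydrogen and is bonded to C1, while C10 carries a methoxymethyl group and is bonded to C9. The left side has stereocentres at C1 and C9 as drawn, and the right side has none. The right side is two molecules. One is ethene, `[CH2:11]=[CH2:4]`, made of C4 and C11. The other is the arene `COC[c:10]1[cH:7][cH:1][c:6](C#N)[c:5](C#N)[cH:9]1`, with its two cyano groups on the neighbouring ring carbons C5 and C6. In that ring C9 stands between C5 and C10, and C1 and C7 are neighbours with one hydrogen each. Two bonds break, C1-C11 and C4-C9, and the drawing has no bond between atoms that were unbonded on the left. C4-C11 rises to a double bond. C1-C7, C1-C6, C10-C9 and C9-C5 gain double-bond character in the arene ring. C7-C10 and C5-C6, drawn double on the left, are ring bonds of the arene on the right. One set of geometries, optimised at B3LYP-D3(BJ)/def2-SVP, serves both levels; reaction energies are differences between the separate, relaxed molecules of the two sides; the comparison is of electronic energies in the gas phase. From B3LYP-D3(BJ)/def2-SVP to B3LYP-D3(BJ)/def2-TZVP this step's reaction energy goes from 5.0 kcal/mol to -1.1 kcal/mol: the reaction energy shifts by -6.1 kcal/mol; the two levels give the reaction energy opposite signs. Among the 149 steps counted for this class, the median shift is -6.1 kcal/mol, with eight of ten between -6.6 kcal/mol and -5.8 kcal/mol; this step, one of those counted, lies inside that span. As to a further step of the class, take 6.1 kcal/mol off its reaction energy at B3LYP-D3(BJ)/def2-SVP to estimate the one at B3LYP-D3(BJ)/def2-TZVP, give or take 0.5 kcal/mol, as far as that span reaches from the median; it is the shift's spread that the margin measures: how near either level comes to the true value is another matter. On this step 5.0 kcal/mol less 6.1 kcal/mol gives -1.1 kcal/mol, which is the value computed at B3LYP-D3(BJ)/def2-TZVP to the tenth. On the same geometries the more reliable ωB97M-V/def2-TZVP gives this step a reaction energy of +7.6 kcal/mol. In electronic energy the step is therefore uphill, not downhill.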